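Look at the reaction as drawn, `C/[CH:6]=[CH:1]\[CH:2]=[CH2:3].C/[N:5]=[CH:7]/c1ccncc1>>C[C@@H:6]1[CH:1]=[CH:2][CH2:3][C@H:7](c2ccncc2)[N:5]1C`, and start with the groups on the reacting atoms. C6 carries a methyl group, and C3 is a bare methylene end. On the other partner, N5 carries a methyl group and C7 carries a pyridine ring.

As drawn, from left to right, this step is a hetero-Diels-Alder reaction of a diene with a heterodienophile.

What must change? C3-C7 forms and C6-N5 forms. C2-C1 rises to a double bond. C3-C2 drops to a single bond, C1-C6 drops to a single bond, and C7-N5 drops to a single bond.

How high should the barrier be? The forecaster reasoned that the imine was unactivated. It thought that the methyl group on the diene would give only weak activation. It expected a weak interaction between the frontier orbitals and a slow reaction. The forecaster argued that the methyl group on the diene end should raise the barrier further.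

And the energy of the whole step? The forecaster reasoned that two pi bonds would be traded for two sigma bonds. It expected a price for the substituents in the new ring. It judged that a carbon-nitrogen partner should release less energy than an all-carbon one.

To keep the count clear, energies are given in electronic energy at ωB97M-V/def2-TZVP//B3LYP-D3(BJ)/def2-SVP in the gas phase and a barrier is counted from the separated molecules, unless something else is named. The calculation gives a 28.4 kcal/mol barrier in electronic energy above the separated molecules at ωB97M-V/def2-TZVP//B3LYP-D3(BJ)/def2-SVP in the gas phase. As to the height of the climb, the blind forecast of 30.0 kcal/mol for the barrier in electronic energy above the separated molecules at ωB97M-V/def2-TZVP//B3LYP-D3(BJ)/def2-SVP in the gas phase lies 1.6 kcal/mol over the calculated value and counts as a hit.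

But which kind of energy do you mean when you say "the barrier"? Zero-point energy is the vibrational energy that a molecule keeps even in its lowest vibrational state. With that term included, you have a 30.4 kcal/mol barrier in electronic energy with zero-point energy above the separated molecules at ωB97M-V/def2-TZVP//B3LYP-D3(BJ)/def2-SVP in the gas phase. Enthalpy brings a 29.5 kcal/mol barrier in enthalpy above the separated molecules at ωB97M-V/def2-TZVP//B3LYP-D3(BJ)/def2-SVP in the gas phase. Free energy comes next, with a 44.5 kcal/mol barrier in free energy (harmonic, 1 atm) above the separated molecules at ωB97M-V/def2-TZVP//B3LYP-D3(BJ)/def2-SVP in the gas phase. Treat the low modes differently, and the same saddle point carries a 44.9 kcal/mol barrier in free energy (low modes after Grimme, 1 atm) above the separated molecules at ωB97M-V/def2-TZVP//B3LYP-D3(BJ)/def2-SVP in the gas phase. For the standard state, you have a 42.6 kcal/mol barrier in free energy (harmonic, 1 M) above the separated molecules at ωB97M-V/def2-TZVP//B3LYP-D3(BJ)/def2-SVP in the gas phase and a 43.0 kcal/mol barrier in free energy (low modes after Grimme, 1 M) above the separated molecules at ωB97M-V/def2-TZVP//B3LYP-D3(BJ)/def2-SVP in the gas phase.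

Now keep the geometries and change the method. On the geometries optimised at B3LYP-D3(BJ)/def2-SVP, the saddle point's and those of the minima on both sides, the barrier in electronic energy above the separated molecules in the gas phase comes to 21.7 kcal/mol at B3LYP-D3(BJ)/def2-SVP, 34.7 kcal/mol at B3LYP/6-31G(d), 25.8 kcal/mol at B3LYP-D3(BJ)/def2-TZVP, 28.9 kcal/mol at ωB97X-D/def2-TZVP and 28.4 kcal/mol at ωB97M-V/def2-TZVP.

How far does each method move the barrier from the one that made the geometries? Take them one at a time. For the first comparison, set against B3LYP-D3(BJ)/def2-SVP, B3LYP/6-31G(d)//B3LYP-D3(BJ)/def2-SVP raises the barrier, counted from the separated molecules, by 13.0 kcal/mol; both barriers are in electronic energy in the gas phase. Then, set against B3LYP-D3(BJ)/def2-SVP, B3LYP-D3(BJ)/def2-TZVP//B3LYP-D3(BJ)/def2-SVP raises the barrier, counted from the separated molecules, by 4.1 kcal/mol; both barriers are in electronic energy in the gas phase. Finally, set against B3LYP-D3(BJ)/def2-SVP, ωB97X-D/def2-TZVP//B3LYP-D3(BJ)/def2-SVP raises the barrier, counted from the separated molecules, by 7.2 kcal/mol; both barriers are in electronic energy in the gas phase.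

Where does the step lead? The path ends in a reaction energy of -23.9 kcal/mol in electronic energy between the minima at the two ends of the path at ωB97M-V/def2-TZVP//B3LYP-D3(BJ)/def2-SVP in the gas phase. You also find a reaction energy of -20.9 kcal/mol in electronic energy between the minima at the two ends of the path at B3LYP-D3(BJ)/def2-SVP in the gas phase. The calculation has a reaction energy of -32.5 kcal/mol in electronic energy between the separate, relaxed molecules of the two sides at ωB97M-V/def2-TZVP//B3LYP-D3(BJ)/def2-SVP in the gas phase. The blind forecast of -25.0 kcal/mol for the reaction energy in electronic energy between the separate, relaxed molecules of the two sides at ωB97M-V/def2-TZVP//B3LYP-D3(BJ)/def2-SVP in the gas phase lies 7.5 kcal/mol over the calculated value.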